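`Clc1ccc(/[CH:2]=[S+:7]/[O-:4])cc1.OC[C:9]#[CH:6]>>OC[C:9]1=[CH:6][C@H:2](c2ccc(Cl)cc2)[S:7][O:4]1`

`Clc1ccc(/[CH:2]=[S+:7]/[O-:4])cc1.FC(F)(F)[C:9]#[CH:6]>>FC(F)(F)[C:9]1=[CH:6][C@H:2](c2ccc(Cl)cc2)[S:7][O:4]1`

Each of the two reactions drawn here, read from left to right, is a 1,3-dipolar cycloaddition of a sulfine (a thiocarbonyl oxide) to an alkyne.

Same in the hydroxymethyl member and the trifluoromethyl member: the sulfine, with a para-chlorophenyl ring on C2, C2 double-bonded to S7, S7 carrying the formal plus charge, and O4, bonded to S7, carrying the formal minus charge. C2 also has one hydrogen. Same in both as well: the partner is a terminal alkyne, with a hydrogen on C6 and the substituent on C9. Two bonds form in each reaction: C2-C6 joins the sulfine's carbon to the alkyne's terminal carbon, and O4-C9 joins the sulfine's oxygen to the substituted alkyne carbon. No bond breaks as drawn. C2-S7 drops to a single bond and C6-C9 drops to a double bond. The one difference is the group on C9: the hydroxymethyl member has a hydroxymethyl group there, a methylene carrying a hydroxyl, and the trifluoromethyl member has a trifluoromethyl group. That group sits directly on C9, an atom that gains a bond, and it stays outside the new ring. Each product is a five-membered ring running O4, S7, C2, C6, C9 and back to O4, neutral as drawn, with the C6-C9 double bond in the ring, the chlorophenyl ring on C2, which is drawn as a stereocentre, and the varied group on C9.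

The kind of energy and the medium stay the same throughout: electronic energy, in the gas phase; both members' barriers are counted from the separated molecules; each structure is the one optimised at B3LYP-D3(BJ)/def2-SVP, whatever the level of its energy; no lower barrier is named where the two lie within 1.0 kcal/mol.

The hydroxymethyl member's barrier stands at 14.2 kcal/mol and the trifluoromethyl member's at 17.7 kcal/mol at M06-2X/def2-TZVP, a gap of 3.5 kcal/mol with the hydroxymethyl member as the lower.

At ωB97M-V/def2-TZVP one finds a barrier of 13.4 kcal/mol for the hydroxymethyl member and of 17.0 kcal/mol for the trifluoromethyl member: the two lie 3.6 kcal/mol apart, and the hydroxymethyl member has the lower barrier.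

With the change of level the hydroxymethyl member's barrier moves by -0.8 kcal/mol and the trifluoromethyl member's by -0.7 kcal/mol; taken as the trifluoromethyl member's barrier less the hydroxymethyl member's, the gap is +3.5 kcal/mol at M06-2X/def2-TZVP and +3.6 kcal/mol at ωB97M-V/def2-TZVP, a move of 0.1 kcal/mol.

Among 566 counted pairs that 461 reactions of the class form, 0.6 kcal/mol is the median size of a barrier's move and 0.2 kcal/mol that of a gap's; eight of ten gaps move by 0.5 kcal/mol or less; the order that is called at M06-2X/def2-TZVP, in 259 pairs, stands at ωB97M-V/def2-TZVP in 251, is turned round in none and is too close to call in 8; this pair is one of those counted.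

Where a further pair of the class comes in, the gap at ωB97M-V/def2-TZVP is estimated as the gap at M06-2X/def2-TZVP, plus or minus 0.5 kcal/mol in eight cases of ten; a barrier by itself moves by 0.6 kcal/mol in the median, at least twice as far as a gap (0.2 kcal/mol); what is counted is how the change of level carries through a pair, not the error of either level.

This pair's gap moves by 0.1 kcal/mol, within the 0.5 kcal/mol that eight of ten keep; the pair's order holds: the hydroxymethyl member has the lower barrier at M06-2X/def2-TZVP and at ωB97M-V/def2-TZVP.

How often such an estimate holds was counted on some computed cases of the class; for further cases it may hold less often.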